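Start with what sits on the reacting atoms in `C[OH:2].C=[CH:5][CH3:7]>>C=[CH:5][O:2]C.[CH4:7]`. O2 carries a methyl group and H2. C5 carries C7, which is a methyl group, and it is double-bonded to a methylene end. Partner A is `C[OH:2]`, which bears H2 and O2, and partner B is `C=[CH:5][CH3:7]`, which bears C5 and C7. The methyl group on O2 stays where it is, and C5 keeps its double bond to the methylene end.

Which bonds have to change? O2-H2 breaks and C7-C5 breaks; H2-C7 forms and O2-C5 forms. In the product on the right, C5 bears O2 and C7 has taken H2. At the transition state the reacting atoms form a ring of four atoms.

What would you expect from the drawing alone? The forecaster argued that a cyclic exchange between closed-shell partners would be forbidden in the orbital sense. It reasoned that the carbon-carbon bond would offer oxygen no low-lying acceptor orbital. The forecaster concluded that the intrinsic difficulty of the four-centre arrangement would set the barrier almost entirely. The forecaster reasoned that the methyl group would have to be loose already for oxygen to bind C5. It also reasoned that a light atom moving between two heavy centres would be the easiest motion, and it expected H2-C7 to be further along than C7-C5.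

Now go to the saddle point. The path has a single stage. The optimised structure has lengths of 1.58 Å for H2-C7 and 1.66 Å for O2-C5 and 1.08 Å for O2-H2 and 2.11 Å for C7-C5 at the transition state. The forecast of 1.40 Å for H2-C7 was 0.18 Å too short. On the carbon-carbon bond, the forecast of 2.15 Å for C7-C5 was 0.04 Å too long, which counts as a hit. For scale, the two breaking bonds begin with O2-H2 at 0.97 Å at the reactant end of the path and C7-C5 at 1.50 Å. The two forming bonds finish with H2-C7 at 1.10 Å at the product end of the path and O2-C5 at 1.35 Å.

One word on terms: by bond order is meant the Wiberg bond order in the IAO basis, by charge the IAO charge, at B3LYP-D3(BJ)/def2-SVP. How far has each bond come? C7-C5 stands at 57% of its change in bond order at the transition state, and H2-C7 stands at 25% of its change in bond order. The blind forecast that H2-C7 would be further along than C7-C5 at the transition state does not hold: C7-C5 is further along than H2-C7 at the transition state. Turn to the two bonds at oxygen: O2-C5 stands at 57% of its change in bond order at the transition state, and O2-H2 stands at 37% of its change in bond order. The four forming and breaking bonds have made 44% of their change in bond order on average. This is a central transition state.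

Next come the energies. Energies are given in electronic energy at ωB97M-V/def2-TZVP//B3LYP-D3(BJ)/def2-SVP in the gas phase, unless something else is named, and a barrier is counted from the separated molecules. How high is the climb? The calculation gives a 98.4 kcal/mol barrier in electronic energy above the separated molecules at ωB97M-V/def2-TZVP//B3LYP-D3(BJ)/def2-SVP in the gas phase. The blind forecast of 88.0 kcal/mol for the barrier in electronic energy above the separated molecules at ωB97M-V/def2-TZVP//B3LYP-D3(BJ)/def2-SVP in the gas phase was 10.4 kcal/mol too low.

What does it cost to bend each partner into shape? The 8.9 kcal/mol of electronic energy to distort partner A, the 74.2 kcal/mol of electronic energy to distort partner B and the electronic interaction energy of 9.4 kcal/mol between them add up to the barrier of 92.5 kcal/mol in electronic energy above the separated molecules at B3LYP-D3(BJ)/def2-SVP in the gas phase.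

Which partner gives electrons? Partner A has given up 0.23 e of charge at the transition state, and partner B has taken up 0.23 e of charge at the transition state. Look at C7 for the charge on partner B: compare -0.39 e on C7 at the reactant end of the path with -0.64 e on C7 at the transition state.

And where does the step end? The computed answer is a reaction energy of -1.4 kcal/mol in electronic energy between the separate, relaxed molecules of the two sides at ωB97M-V/def2-TZVP//B3LYP-D3(BJ)/def2-SVP in the gas phase.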